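Methyl groups and a chlorine atom stand on or next to the reacting atoms of `CC=[C:1]=[O:8].C[C:7](Cl)=[C:3]=O>>C/C=[C:1]1/[O:8][C:3](=O)[C@:7]1(C)Cl`. As drawn, from left to right, this step is a [2+2] cycloaddition of two ketenes to a 4-alkylidene beta-lactone (the diketene type).

In `CC=[C:1]=[O:8]`, the central ketene carbon C1 carries the oxygen O8 and is double-bonded to a carbon bearing one hydrogen and one methyl group. The methyl group of this molecule therefore stands one atom away from C1, and C1 itself bears no substituent beyond these two double-bonded neighbours. In `C[C:7](Cl)=[C:3]=O`, the end carbon C7 bears a methyl group and a chlorine atom, and it has no hydrogen. C3 is the central ketene carbon, double-bonded to C7 on one side and to its own oxygen on the other.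

Two bonds form between the molecules. The new bond C7-C1 joins the substituted end of `C[C:7](Cl)=[C:3]=O` to the central carbon of `CC=[C:1]=[O:8]`. The new bond C3-O8 joins the central carbon of `C[C:7](Cl)=[C:3]=O` to the oxygen of `CC=[C:1]=[O:8]`. Within the molecules, C7-C3 drops to a single bond, and C1-O8 drops to a single bond. No bond breaks.

What is new in `C/C=[C:1]1/[O:8][C:3](=O)[C@:7]1(C)Cl` is a four-membered ring of C1, O8, C3 and C7. C1 now bears an exocyclic double bond to the methyl-bearing carbon, C3 is a ring carbonyl carbon, and O8 links the two. C7 is a quaternary ring carbon bearing the methyl group and the chlorine atom, and the drawing specifies its configuration and the geometry of the exocyclic double bond.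

Gas phase, electronic energies, barriers from the separated molecules; the geometries come from B3LYP-D3(BJ)/def2-SVP. The barrier of this step: 25.6 kcal/mol at B3LYP/def2-SVP; 19.0 kcal/mol at B3LYP-D3(BJ)/def2-SVP; the move, -6.6 kcal/mol. That move has a median of -6.1 kcal/mol in its class (266 steps computed alike) and runs from -7.6 kcal/mol to -4.8 kcal/mol in eight of ten: this step lies inside that span. Add the class's median to a barrier at B3LYP/def2-SVP: in eight of ten or more of these steps the sum lay within 1.5 kcal/mol of the barrier at B3LYP-D3(BJ)/def2-SVP; on a next step of the class allow for as much. Held against this step: the sum, 19.5 kcal/mol, lies 0.5 kcal/mol from the barrier at B3LYP-D3(BJ)/def2-SVP, 19.0 kcal/mol: inside the allowance.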